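`C=C/[CH:7]=[N+:9](/C)[CH2-:2].CS[C:8]#[C:3]C>>C=C[C@H:7]1[N:9](C)[CH2:2][C:8](SC)=[C:3]1C`

`C[N+:9](=[CH2:7])[CH2-:2].CS[C:8]#[C:3]C>>CS[C:8]1=[C:3](C)[CH2:7][N:9](C)[CH2:2]1`

Taken from left to right as drawn, the one reaction is a 1,3-dipolar cycloaddition of an azomethine ylide to an alkyne and so is the other.

One change separates the two: the vinyl member has a vinyl group on C7 where the hydrogen member has a hydrogen atom. Everything else in the drawings is shared, so here is the left-hand side for both. There are two molecules. The azomethine ylide has C7 doubly bonded to N9, a methyl group on N9, a formal positive charge on N9 and a formal negative charge on C2. The alkyne has C3 triply bonded to C8, with a methyl group on C3 and a methylsulfanyl group on C8.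

The right-hand side is one neutral molecule, a five-membered ring of N9, C2, C8, C3 and C7. Two bonds are new: C7-C3 forms and C2-C8 forms. C7-N9 drops to a single bond. The triple bond between C3 and C8 is gone, and those two atoms now share the ring's double bond. Both formal charges are gone as well.

Now the changed group. It sits directly on C7, an atom whose bonds change, on both sides. On the left, C7 is the ylide carbon double-bonded to N9. On the right, C7 is the ring carbon bonded to N9 and C3. In the vinyl member's product, that carbon is a stereocentre, drawn as one configuration.

Neither the kind of energy nor the medium changes: each number is an electronic reaction energy in the gas phase; the structures of reactants and products were optimised once, at B3LYP-D3(BJ)/def2-SVP, and both levels use them; both reaction energies are defined alike: the difference between the separate, relaxed molecules of the two sides, with the left-hand side subtracted; lower means more negative or less positive, and a lower member is named only where the two differ by more than 1.0 kcal/mol.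

At B3LYP/def2-SVP the reaction energy of the vinyl member is -67.8 kcal/mol and that of the hydrogen member -77.7 kcal/mol; the hydrogen member's reaction energy is the lower of the two, by 9.9 kcal/mol.

For the reaction energy at B3LYP-D3(BJ)/def2-SVP the calculation returns -77.2 kcal/mol for the vinyl member and -85.5 kcal/mol for the hydrogen member; the difference comes to 8.3 kcal/mol, and the lower value belongs to the hydrogen member.

The difference, the hydrogen member's reaction energy less the vinyl member's, is itself a reaction energy: that of a formal exchange, the hydrogen member's reaction run forwards and the vinyl member's run backwards.

The vinyl member's reaction energy shifts by -9.4 kcal/mol between B3LYP/def2-SVP and B3LYP-D3(BJ)/def2-SVP; the hydrogen member's shifts by -7.8 kcal/mol; with its sign, the difference is -9.9 kcal/mol before and -8.3 kcal/mol after the change, 1.6 kcal/mol apart.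

For 545 pairs from 374 reactions of the class, a reaction energy shifts by 7.2 kcal/mol in the median, a difference by 0.6 kcal/mol (sizes only); eight in ten differences change by 1.1 kcal/mol at most; a lower member is named at B3LYP/def2-SVP in 483 pairs; at B3LYP-D3(BJ)/def2-SVP that member stays lower in 462, gives way in none, and the call is too close in 21; this pair is part of that count.

On a further pair from this class, no correction is applied: the difference at B3LYP/def2-SVP is taken over at B3LYP-D3(BJ)/def2-SVP, and eight times out of ten that misses by 1.1 kcal/mol or less; the lower member stays the lower in 462 of 483 pairs that can be ranked; for a single reaction energy the median shift is 7.2 kcal/mol, two times the difference's 0.6 kcal/mol or more; whether either level is right in itself, these counts do not say.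

In this pair the difference changes by 1.6 kcal/mol, outside the rule's 1.1 kcal/mol; at B3LYP/def2-SVP as at B3LYP-D3(BJ)/def2-SVP, the lower reaction energy belongs to the hydrogen member.

How often such an estimate holds was counted on some computed cases of the class; for further cases it may hold less often.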